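`COC(=O)C[C:7](=[CH2:3])[CH2:2][O:6][C:8](OC)=[S:9]`

Student: How can one saddle point carry several different barriers, and which number is the real one?

Tutor: Let us start with the drawing and come to the numbers slowly. In the reactant, C2 is a methylene carbon that carries O6, and O6 is bonded to C8, which bears a methoxy group and a double bond to S9. On the other side of C2 stands C7, which is double-bonded to the methylene end C3 and also carries a side chain ending in an ester group. The step as drawn is `COC(=O)C[C:7](=[CH2:3])[CH2:2][O:6][C:8](OC)=[S:9]>>COC(=O)C[C:7]([CH2:3][S:9][C:8](OC)=[O:6])=[CH2:2]`.

As drawn, from left to right, this step is a concerted [3,3] rearrangement of an O-allylic thiono compound to the S-allylic thiolo compound.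

Read across the arrow, S9-C3 forms and O6-C2 breaks. C8-O6 rises to a double bond, and so does C2-C7, while S9-C8 and C7-C3 each drop to a single bond. At the transition state the reacting atoms form a ring of six atoms, in a chair.

How high does that saddle point stand above the reactant? And what happens to that height as we count further terms of energy, one kind after the next? Every number below belongs to that one saddle point, and each is correct for the kind of energy it names.

What follows is electronic energy at ωB97M-V/def2-TZVP on geometries from B3LYP-D3(BJ)/def2-SVP in the gas phase wherever nothing else is named, with each barrier counted from the reactant at its lowest located minimum. Our starting number, the bare one, is a barrier in electronic energy above the reactant at its lowest located minimum at ωB97M-V/def2-TZVP//B3LYP-D3(BJ)/def2-SVP in the gas phase that comes to 32.4 kcal/mol.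

Now take the vibrations into the count. Zero-point energy is the vibrational energy that a molecule keeps even in its lowest state. With that term counted, the step shows a barrier in electronic energy with zero-point energy above the reactant at its lowest located minimum at ωB97M-V/def2-TZVP//B3LYP-D3(BJ)/def2-SVP in the gas phase that comes to 30.6 kcal/mol.

Enthalpy is the next kind on our ladder, and for it the step shows a barrier in enthalpy above the reactant at its lowest located minimum at ωB97M-V/def2-TZVP//B3LYP-D3(BJ)/def2-SVP in the gas phase that comes to 30.4 kcal/mol. Free energy is the kind after that, and there the step has a barrier in free energy (harmonic, 1 atm) above the reactant at its lowest located minimum at ωB97M-V/def2-TZVP//B3LYP-D3(BJ)/def2-SVP in the gas phase that comes to 30.8 kcal/mol.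

Two choices remain open from here. Take the first choice alone, and the step has a barrier in free energy (low modes after Grimme, 1 atm) above the reactant at its lowest located minimum at ωB97M-V/def2-TZVP//B3LYP-D3(BJ)/def2-SVP in the gas phase that comes to 30.8 kcal/mol. Take the second alone, and it has a barrier in free energy (harmonic, 1 M) above the reactant at its lowest located minimum at ωB97M-V/def2-TZVP//B3LYP-D3(BJ)/def2-SVP in the gas phase that comes to 30.8 kcal/mol. Take both, and it has a barrier in free energy (low modes after Grimme, 1 M) above the reactant at its lowest located minimum at ωB97M-V/def2-TZVP//B3LYP-D3(BJ)/def2-SVP in the gas phase that comes to 30.8 kcal/mol.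

Where does the step lead? The step has a reaction energy in electronic energy between the minima at the two ends of the path at B3LYP-D3(BJ)/def2-SVP in the gas phase that comes to -10.8 kcal/mol. It also has a reaction energy in electronic energy between the minima at the two ends of the path at ωB97M-V/def2-TZVP//B3LYP-D3(BJ)/def2-SVP in the gas phase that comes to -11.7 kcal/mol.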